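`C[N:6]=[N+:3]=[N-:8].CO[C:7]1=[CH:9]CCC1=O>>CO[C@:7]12C(=O)CC[C@H:9]1[N:8]=[N:3][N:6]2C`

`CC[N:6]=[N+:3]=[N-:8].CO[C:7]1=[CH:9]CCC1=O>>CC[N:6]1[N:3]=[N:8][C@@H:9]2CCC(=O)[C@:7]12OC`

Read from left to right, both reactions drawn here are of one class: each is a 1,3-dipolar cycloaddition of an azide to an alkene.

The single change between the two structures is the group on N6: the methyl member carries a methyl group there, the ethyl member an ethyl group. N6 gains a bond in the reaction, so the changed group stands directly on a reacting atom. The azide of each member is a chain of three nitrogens, N6, N3 and N8, drawn with a positive formal charge on N3 and a negative one on N8. The alkene partner is the same molecule in both members: a cyclopentenone, a ring of five carbons that holds the C7-C9 double bond. C7 bears a methoxy group and is bonded directly to the ketone carbon, and C9 bears one hydrogen. N6-C7 forms, and N8-C9 forms in the same step. The C7-C9 bond drops to a single bond, and the N6-N3 bond drops to a single bond. No bond breaks outright as drawn. The products are bicyclic triazolines: N6, N3, N8, C9 and C7 make up a ring of five atoms, which shares C7 and C9 with the cyclopentanone ring. The methoxy group stays on C7, and N6 keeps the group of its member.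

One set of geometries, from B3LYP-D3(BJ)/def2-SVP, serves both kinds of energy, and the harmonic frequencies come from there too; at 1.0 kcal/mol or less a gap counts as too close to call; every barrier below is computed at B3LYP-D3(BJ)/def2-SVP in the gas phase; a barrier means, for both members, the height above the separated molecules; zero-point-corrected means that the zero-point energy of the harmonic vibrations is added to the electronic energy. In electronic energy the barrier is 11.1 kcal/mol for the methyl member and 12.5 kcal/mol for the ethyl member; the gap is 1.4 kcal/mol, and the lower barrier is the methyl member's. In the zero-point-corrected energy one finds a barrier of 12.0 kcal/mol for the methyl member and of 13.2 kcal/mol for the ethyl member; between the two lies a gap of 1.2 kcal/mol, the methyl member being the lower. The methyl member's barrier moves by +0.9 kcal/mol from electronic energy to the zero-point-corrected energy, the ethyl member's by +0.7 kcal/mol; the ethyl member's barrier less the methyl member's makes a gap of +1.4 kcal/mol before the change and of +1.2 kcal/mol after, a move of 0.2 kcal/mol. For the 837 pairs counted in this class, which 758 reactions make up, a barrier's move has a median size of 1.2 kcal/mol, a gap's move one of 0.1 kcal/mol, and eight of ten gaps move by no more than 0.2 kcal/mol; of the 487 pairs with a called gap in electronic energy the order is the same in the zero-point-corrected energy for 466, the other way round for none and too close to call for 21; the class's count takes in this pair too. If a further pair of this class is in question, the estimate of the gap in the zero-point-corrected energy is the gap in electronic energy, to within 0.2 kcal/mol in eight cases of ten; a single barrier is another matter: its median move, 1.2 kcal/mol, is at least twice the gap's, 0.1 kcal/mol; how true the harmonic treatment is lies outside these numbers. For this pair the gap's move is 0.2 kcal/mol: within the 0.2 kcal/mol that covers eight cases of ten; the methyl member has the lower barrier in electronic energy and in the zero-point-corrected energy alike: the order holds.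

How often such an estimate holds was counted on some computed cases of the class; for further cases it may hold less often.

Outside that comparison, on the same geometries, the more reliable ωB97M-V/def2-TZVP gives electronic barriers of 19.2 kcal/mol for the methyl member and 19.6 kcal/mol for the ethyl member. By those values the two barriers are too close to rank. With zero-point energy, by the same corrections as above, they become 20.1 kcal/mol for the methyl member and 20.3 kcal/mol for the ethyl member, so there the two barriers are too close to rank.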